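We start with what stays the same on both sides of the step: every bond, every ring and every substituent, with the last drawing the same as the first. Each shows a rotation around the bond that joins two aromatic rings, through the plane. We want to read each axis from the atoms that flank it, and we take the drawings in turn. A neural network potential named OrbMol v2 yielded both geometries and energies.

Here is `[n:1]1c2cc(ccn2[c:7]([CH2:5]N(C)C)[c:8]1-[c:3]1[c:6](c(Br)cc[cH:4]1)F)C`, molecule A, where a fused pair of rings carrying a dimethylaminomethyl arm holds a phenyl ring with bromine and fluorine on it. A methyl group sits on the pyridine ring of the fused pair, away from the axis, and the bromine sits on the ring carbon bonded to C6. Around C8-C3 of molecule A, C6 bears a fluorine, C4 bears a hydrogen, C7 bears a methylene carbon and N1 is bare. In the flat form of molecule A C7 lines up with C4, and N1 with C6. The angle between the two ring planes of molecule A is about 45° in the starting form, 8° at the top of the barrier and about 80° in the final form. At the top of the barrier, where C7 of molecule A meets C4, H5···H4 is down to 1.98 Å.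

Next comes `c1cc2[nH]c([c:13]([c:12](-[c:9]3[c:14](F)ccc[cH:10]3)[c:16]2[cH:11]c1Cl)CCO)=O`, molecule B, a chlorinated quinolinone with a hydroxyethyl arm, joined to a phenyl ring that carries a single fluorine. The chlorine sits on the benzo ring, on the carbon bonded to the one that holds H11. Around C12-C9 of molecule B, C16 belongs to a fused ring, C13 bears a methylene carbon, C14 bears a fluorine and C10 bears a hydrogen. At the top of the barrier C16 of molecule B faces C10 and C13 faces C14. The twist about C12-C9 of molecule B is about 80° in the starting form, 10° at the top of the barrier and about 75° in the final form. On the edge where C16 of molecule B faces C10, the closest contact at the top of the barrier is H11···H10 at 2.15 Å.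

Last we draw `[c:22]1(-[n:21]2[n:19]c(c([c:18]2[CH3:20])[N+]([O-])=O)C)[c:24](F)cc(c([cH:23]1)OCC#C)Cl`, molecule C, a nitropyrazole with two methyl groups, joined through its ring nitrogen N21 to a phenyl ring with chlorine, fluorine and a propargyloxy group. The nitro group sits between the two methyl-bearing carbons, and the propargyloxy group sits on the ring carbon bonded to C23. Next to the axis of molecule C, C18 bears a methyl group, N19 is bare, C24 bears a fluorine and C23 bears a hydrogen. In the flat form of molecule C C18 lines up with C23, and N19 with C24. The twist about N21-C22 of molecule C reads 1° at the top of the barrier, against about 55° in the starting form and about 65° in the final form. At the top of the barrier, where C18 of molecule C meets C23, H20···H23 is down to 1.95 Å.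

These molecules differ in more than the groups beside the axis. How do the barriers rank across these drawings? Energies are gas-phase electronic energy, counted from the starting minimum. On that scale we write down a 4.9 kcal/mol barrier for molecule A. A single starting conformer stands behind each barrier. Beside it we write a 10.4 kcal/mol barrier for molecule C, and then a climb of 30.0 kcal/mol to the saddle point for molecule B. The step of molecule A ends 1.5 kcal/mol above its start. The end of molecule C lies at 0.9 kcal/mol against the start, which counts as level. Counted from the start, the final form of molecule B is 1.4 kcal/mol higher. The potential was built to copy ωB97M-V/def2-TZVPD. We keep our reading to the drawings and these figures. One saddle point was found for each molecule, and others may exist. Now we write the names in a column, starting from the foot of the board. The barriers rise in the order molecule A, molecule C, molecule B.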